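`Fc1cccc([N:5]=[N+:9]=[N-:3])c1.C[C:7]#[C:1]Br`

Let us start with the bonds, and you can follow them by their labels. N5-C1 forms, and N3-C7 forms. Those are the two new bonds. Nothing drawn as a bond is lost outright.

Who brings which atom? The azide `Fc1cccc([N:5]=[N+:9]=[N-:3])c1` carries N5, N9 and N3 in a row; N5 is the nitrogen attached to the fluorophenyl ring, N9 is the middle one with the positive formal charge, and N3 is the terminal one with the negative formal charge. The alkyne `C[C:7]#[C:1]Br` carries C7, which bears the methyl group, and C1, which bears the bromine. In the product `C[c:7]1[n:3][n:9][n:5](-c2cccc(F)c2)[c:1]1Br` the aryl-bearing nitrogen is joined to the brominated carbon, and the terminal nitrogen to the methylated carbon. C1 and C7 stay joined, and the three nitrogens stay in their chain, so a ring closes.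

What does the saddle point look like? The reacting atoms form a ring of five atoms there: N5, N9, N3, C7 and C1.

Now you need an energy, and an energy needs a convention. Here it is: what follows is electronic energy at B3LYP-D3(BJ)/def2-SVP in the gas phase wherever nothing else is named, with each barrier counted from the separated molecules. The saddle point and the minima on both sides were optimised at that level, and every other level you will meet is a single point on those structures.

How high is the climb at the geometry's own level? You find a barrier in electronic energy above the separated molecules at B3LYP-D3(BJ)/def2-SVP in the gas phase that comes to 15.6 kcal/mol. And what is released once the ring has closed? The computed answer is a reaction energy of -70.3 kcal/mol in electronic energy between the separate, relaxed molecules of the two sides at B3LYP-D3(BJ)/def2-SVP in the gas phase.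

What do the other levels make of the same step? Take them one after another. The next level yields a barrier in electronic energy above the separated molecules at M06-2X/def2-TZVP//B3LYP-D3(BJ)/def2-SVP in the gas phase that comes to 24.6 kcal/mol. As for the shift, set against B3LYP-D3(BJ)/def2-SVP, M06-2X/def2-TZVP//B3LYP-D3(BJ)/def2-SVP raises the barrier, counted from the separated molecules, by 9.0 kcal/mol, both in electronic energy in the gas phase. For the whole step the same level has a reaction energy of -66.7 kcal/mol in electronic energy between the separate, relaxed molecules of the two sides at M06-2X/def2-TZVP//B3LYP-D3(BJ)/def2-SVP in the gas phase.

And the third level? Here the calculation finds a barrier in electronic energy above the separated molecules at ωB97X-D/def2-TZVP//B3LYP-D3(BJ)/def2-SVP in the gas phase that comes to 24.1 kcal/mol. Its energy for the whole step is a reaction energy of -69.3 kcal/mol in electronic energy between the separate, relaxed molecules of the two sides at ωB97X-D/def2-TZVP//B3LYP-D3(BJ)/def2-SVP in the gas phase. That leaves one shift for you to note: set against B3LYP-D3(BJ)/def2-SVP, ωB97X-D/def2-TZVP//B3LYP-D3(BJ)/def2-SVP raises the barrier, counted from the separated molecules, by 8.5 kcal/mol, both in electronic energy in the gas phase.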